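Read as drawn, the diene `CS(=O)(=O)[C:4]([CH:6]=[CH2:7])=[CH2:8]` carries a methanesulfonyl group on its inner carbon C4. C8 is a methylene end bonded directly to C4, whereas the methylene end C7 is joined to C4 through C6. The aldehyde `c1coc(C[CH:3]=[O:2])c1` has its carbonyl carbon C3 bonded to O2 and to a methylene group that bears a furan ring.

Two bonds must form between these molecules, and two orientations are open to them. In the meta orientation, `CS(=O)(=O)[C:4]([CH:6]=[CH2:7])=[CH2:8].c1coc(C[CH:3]=[O:2])c1>>CS(=O)(=O)[C:4]1=[CH:6][CH2:7][O:2][C@H:3](Cc2ccco2)[CH2:8]1`, C8-C3 and C7-O2 form. In the para orientation, `CS(=O)(=O)[C:4]([CH:6]=[CH2:7])=[CH2:8].c1coc(C[CH:3]=[O:2])c1>>CS(=O)(=O)[C:4]1=[CH:6][CH2:7][C@H:3](Cc2ccco2)[O:2][CH2:8]1`, C7-C3 and C8-O2 form. Either way a ring of six atoms closes, C4-C6 rises to a double bond, and C3-O2, C4-C8 and C6-C7 drop to single bonds. Each orientation comes in an endo and an exo form, and within a pair the same bonds form. That makes four paths from one pair of starting molecules: exo meta, endo meta, endo para and exo para.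

The forecaster reasoned that O2 bonding to C8 would build charge right beside the sulfonyl group, and that the para orientation would be the electronically preferred one. It reasoned that the meta orientation would place carbanion-like character on C6, where the sulfonyl group should offer no help. The forecaster expected that both meta paths would lie above both para paths. In the para pair the forecaster expected that an endo arrangement would gain a little from contact of the furan ring with the diene and the sulfonyl group. Endo para should then lie below exo para. In the meta pair the forecaster expected that an endo arrangement would push the furylmethyl group into the sulfonyl group and would be penalized for it. Exo meta should then lie below endo meta.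

Here the level is ωB97M-V/def2-TZVP//B3LYP-D3(BJ)/def2-SVP in the gas phase, energies are told in electronic energy and a barrier is measured from the separated molecules, save where something else is named. On the ordering of the four paths, the blind forecast that the barriers would rise in the order the endo para path, the exo para path, the exo meta path and the endo meta path does not hold: in rising order of the barrier in electronic energy above the separated molecules at ωB97M-V/def2-TZVP//B3LYP-D3(BJ)/def2-SVP in the gas phase: the endo para path, 18.0 kcal/mol; the exo para path, 20.3 kcal/mol; the endo meta path, 21.8 kcal/mol; the exo meta path, 24.2 kcal/mol.

What do the four saddle points look like? Bond orders are Wiberg bond orders in the IAO basis, at B3LYP-D3(BJ)/def2-SVP. The transition state is central in all four paths. On the exo meta path the optimised structure has lengths of 2.11 Å for C8-C3 and 1.99 Å for C7-O2 at the transition state of the exo meta path, along with a synchronicity of 0.95 at the transition state of the exo meta path. The two forming bonds have made 42% of their change in bond order on average at the transition state of the exo meta path. The endo meta saddle point shows lengths of 2.10 Å for C8-C3 and 1.94 Å for C7-O2 at the transition state of the endo meta path, along with a synchronicity of 0.98 at the transition state of the endo meta path. The two forming bonds have made 43% of their change in bond order on average at the transition state of the endo meta path.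

The para pair comes next. The endo para saddle point has lengths of 2.12 Å for C7-C3 and 1.92 Å for C8-O2 at the transition state of the endo para path, along with a synchronicity of 0.97 at the transition state of the endo para path. The two forming bonds have made 43% of their change in bond order on average at the transition state of the endo para path, and C8-O2 and C7-C3 are about equally far along at the transition state of the endo para path. The exo para saddle point shows lengths of 2.12 Å for C7-C3 and 1.97 Å for C8-O2 at the transition state of the exo para path, along with a synchronicity of 0.96 at the transition state of the exo para path. The two forming bonds have made 42% of their change in bond order on average at the transition state of the exo para path. At the transition state of the exo para path, C7-C3 and C8-O2 are about equally far along.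

Within the para pair, the endo para path is favoured over the exo para path, of the paths computed, and the barrier in electronic energy above the separated molecules at ωB97M-V/def2-TZVP//B3LYP-D3(BJ)/def2-SVP in the gas phase of the exo para path lies 2.3 kcal/mol above that of the endo para path. Across the orientations, the barrier in electronic energy above the separated molecules at ωB97M-V/def2-TZVP//B3LYP-D3(BJ)/def2-SVP in the gas phase of the endo para path lies 3.8 kcal/mol below that of the endo meta path. The series as a whole shows a range of 6.2 kcal/mol between the lowest and the highest value of the barrier in electronic energy above the separated molecules at ωB97M-V/def2-TZVP//B3LYP-D3(BJ)/def2-SVP in the gas phase in the series.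

Turning from saddle points to products, in rising order of the reaction energy in electronic energy between the separate, relaxed molecules of the two sides at ωB97M-V/def2-TZVP//B3LYP-D3(BJ)/def2-SVP in the gas phase: the endo meta path, -32.8 kcal/mol, and the exo para path, -32.4 kcal/mol, and the exo meta path, -32.3 kcal/mol, about the same; the endo para path, -30.7 kcal/mol.

A second set of barriers, one for each path, rounds off the comparison. The exo meta path comes to a 19.1 kcal/mol barrier in electronic energy above the separated molecules at B3LYP-D3(BJ)/def2-SVP in the gas phase on the exo meta path. The endo meta path has a 14.4 kcal/mol barrier in electronic energy above the separated molecules at B3LYP-D3(BJ)/def2-SVP in the gas phase on the endo meta path. The endo para path has an 11.3 kcal/mol barrier in electronic energy above the separated molecules at B3LYP-D3(BJ)/def2-SVP in the gas phase on the endo para path. The exo para path comes to a 15.0 kcal/mol barrier in electronic energy above the separated molecules at B3LYP-D3(BJ)/def2-SVP in the gas phase on the exo para path.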